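`[CoH:1]<-1(<-[P:5](c2ccccc2)(C)C)(<-[C-]#[O+])(<-[CH:4](CN([C@H]2CCc3c2cccc3)C2c3c(C(=O)C=2)cccc3)=[CH2:2]1)<-[C-]#[O+]`

The bonds that change lie among Co1, H1 and C2 in this cobalt hydride with a side-on alkene, `[CoH:1]<-1(<-[P:5](c2ccccc2)(C)C)(<-[C-]#[O+])(<-[CH:4](CN([C@H]2CCc3c2cccc3)C2c3c(C(=O)C=2)cccc3)=[CH2:2]1)<-[C-]#[O+]>>[Co:1](<-[C-]#[O+])(<-[P:5](C)(C)c1ccccc1)([C@H:4](CN([C@H]1CCc2ccccc12)C1=CC(c2ccccc12)=O)[CH3:2])<-[C-]#[O+]`. C2-H1 forms while Co1-H1 and Co1-C2 turn into an agostic contact. As drawn, the step is an insertion of an alkene into a cobalt-hydrogen bond that gives the branched alkyl. In the starting complex Co1 carries dimethylphenylphosphine and two carbon monoxide ligands, together with the hydride H1 and the alkene C4-C2. C4 carries an aminomethyl arm whose nitrogen holds an indanyl group and an indenone. Both geometries and energies rest on OrbMol v2 (a neural network potential); OrbMol v2 imitates ωB97M-V/def2-TZVPD, and a small network trained at that level on similar steps corrected energies and geometries alike. The complex was treated as a singlet at all three points.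

The forecaster had the drawing, the kind of step, the method and a note on the starting form, and no number. The forecaster read the metal as electron-saturated and judged that insertion would leave an unsaturated alkyl, a loss it set against trading a cobalt-hydrogen bond and the alkene pi bond for a strong carbon-hydrogen bond and a cobalt-carbon bond. It reasoned that the new secondary alkyl, with the aminomethyl arm on C4, would hold only a weak bond to cobalt, and that a carbon-hydrogen contact from the fresh methyl group could partly fill the vacant site. From this it expected a step almost thermoneutral and a little uphill. It judged the hydride electron-rich and willing to migrate under the phosphine, yet reasoned that the alkene had to rotate first, pushing against the carbonyls and the phosphine, while the substituted carbon crowded the metal. Weighing that cost against the ease of hydride migration on cobalt carbonyls, it expected a moderate barrier. For the saddle point it expected a tight ring of Co1, H1, C2 and C4 resembling an agostic alkyl, roughly central yet with a short metal-hydrogen distance.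

Gas-phase electronic energy is meant, counted from the starting minimum. The insertion takes a climb of 10.3 kcal/mol to the saddle point. A single starting conformer stands behind the barrier. The second minimum sits 1.5 kcal/mol above the first. Zero-point energy is not part of the electronic energies, while a hydrogen moves in this step. The guess for the barrier, 12.0 kcal/mol, ended up 1.7 kcal/mol too high, and the forecast of 2.0 kcal/mol for end minus start lay 0.5 kcal/mol too high.

At the transition state C2-H1 is 1.65 Å, in the second minimum 1.16 Å; for C2-H1 in the transition structure the guess, 1.65 Å, equals what was computed. Co1-H1 goes from 1.46 Å in the first minimum to 1.49 Å in the transition structure and to 1.75 Å in the second minimum; on Co1-H1 in the transition structure the forecaster named 1.50 Å, which is 0.01 Å too long. Co1-C2 reads 2.09 Å in the transition structure, against 2.07 Å in the first minimum and 2.20 Å in the second minimum. In the first minimum C4-C2 is 1.39 Å, at the transition state 1.41 Å, in the second minimum 1.50 Å. Co1-C4 is 2.06 Å at the saddle and 1.96 Å in the second minimum. The angle C4-Co1-H1 is 86° at the transition state, and at the transition state the angle Co1-H1-C2 comes to 83°. The alkene starts turned across the bond from Co1 to H1 and has not fully lined up at the saddle point. On Co1, P5 starts opposite H1, and at the end it stands beside H1. In the first minimum Co1-P5 is 2.22 Å, at the saddle point 2.18 Å, in the second minimum 2.19 Å. It is not drawn, but at the end H1 and C2 are still held by Co1, an agostic contact. One arrangement of the ligands was computed, and no other reactive group of the molecule was tested. Which carbon ends on cobalt was set by the drawing and not found by the calculation.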